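`COCc1cccc[c:2]1-[c:4]1[n:7][o:3][c:6](=O)[o:9]1`

What sits around the atoms that will react? A benzene ring carries a five-membered heterocycle on one of its carbons. That carbon is C2, and the ring atom bound to it is C4. On the neighbouring carbon of the benzene ring stands a methoxymethyl group. C4 is bonded to N7 and O9; N7 goes on to O3, O3 to C6, and C6, which bears a carbonyl oxygen, closes the ring back to O9.

Drawn out, the step is `COCc1cccc[c:2]1-[c:4]1[n:7][o:3][c:6](=O)[o:9]1>>COCc1cccc[c:2]1[N:7]=[C:4]=[O:9].O=[C:6]=[O:3]`.

As drawn, from left to right, this step is a loss of carbon dioxide from a dioxazolone to an isocyanate (the Lossen type).

Which bonds must change? Comparing the two sides, C2-N7 forms, while C2-C4, N7-O3 and C6-O9 break. C4-O9 rises to a double bond, and O3-C6 rises to a double bond as well. So the aryl group passes from C4 to N7, C4 stays with N7 and O9 as the middle carbon of the isocyanate, and C6 leaves with O3 and its carbonyl oxygen as carbon dioxide. Two of the three bonds that break lie inside the heterocycle, and the third ties it to the benzene ring.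

What would one expect from these structures alone? The forecaster reasoned that N7-O3 would be the weakest bond of the ring and would start everything. The nitrogen was expected to be left electron deficient as that bond stretched. The forecaster thought that C6-O9 would come close behind N7-O3 and still lag it. The aryl shift from C4 to N7 should be the last event, once the carbon dioxide had gone. The forecaster argued that this shift would run on with no further barrier. One transition state was expected, set early on the path and dominated by the stretching of N7-O3. A hidden second stage should come after it, with the carbon dioxide departing and the aryl group shifting. The forecaster concluded that the weak nitrogen-oxygen bond would keep the barrier moderate.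

How high is the barrier? The terms come with the answer. The level is B3LYP-D3(BJ)/def2-SVP in the gas phase and the energies are given in electronic energy, unless something else is named; a barrier is counted from the minimum at the reactant end of the path. The climb to the transition state comes out as a 39.4 kcal/mol barrier in electronic energy above the minimum at the reactant end of the path at B3LYP-D3(BJ)/def2-SVP in the gas phase. Beside it stands a 43.0 kcal/mol barrier in electronic energy above the minimum at the reactant end of the path at ωB97M-V/def2-TZVP//B3LYP-D3(BJ)/def2-SVP in the gas phase. The blind forecast of 29.0 kcal/mol for the barrier in electronic energy above the minimum at the reactant end of the path at B3LYP-D3(BJ)/def2-SVP in the gas phase lies 10.4 kcal/mol under the calculated value.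

Where does the transition state lie? By bond order is meant the Wiberg bond order in the IAO basis, by charge the IAO charge. The transition state comes at 35% of the stretch of the path in which the bonds change. As for its position, the blind forecast that the transition state would be early does not hold: judged by how far the bond changes have come, the transition state is central. Inside this structure, at the transition state, N7-O3 is further along than C2-N7, and at the transition state, C6-O9 is further along than C2-C4.

What is there to look at on the far side of the transition state? Four bonds deserve the eye from here on: N7-O3 and C6-O9 in the ring, C2-C4 to the benzene ring, and the new C2-N7. 49% into the stretch of the path in which the bonds change, the electronic energy at B3LYP-D3(BJ)/def2-SVP in the gas phase stands at 32.0 kcal/mol above the minimum at the reactant end of the path; C2-N7 is 1.93 Å long (bond order 0.42), C2-C4 is 1.59 Å long (0.66), N7-O3 is 2.21 Å long (0.08), C6-O9 is 2.22 Å long (0.10).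

Do the bonds change together, or one after the other? Along the path N7-O3 changes before C2-N7, and along the path C2-C4 lags behind C6-O9. Turning to the sequence inside the ring: the blind forecast that N7-O3 would change before C6-O9 along the path stays open: the calculation does not settle it.

Now the close of the stretch: does C2 still hold C4, and does N7 still reach O3? 97% into the stretch of the path in which the bonds change, the electronic energy at B3LYP-D3(BJ)/def2-SVP in the gas phase stands at 20.3 kcal/mol below the minimum at the reactant end of the path; C2-N7 is 1.45 Å long (bond order 0.93), C2-C4 is 2.04 Å long (0.09), N7-O3 is 2.74 Å long (0.00), C6-O9 is 2.54 Å long (0.01). The point at 97% of that stretch is not the path's end: its energy stands 29.2 kcal/mol above the minimum at the product end of the path. The step has a -49.5 kcal/mol reaction energy in electronic energy between the minima at the two ends of the path at B3LYP-D3(BJ)/def2-SVP in the gas phase.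

And how many stages does the path run through? The blind forecast that the path would run in two stages does not hold: the path has a single stage.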